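`C[C:3]([O:2][C@H:7](c1ccccc1Cl)[CH:6]=[CH2:8])=[CH2:1]`

Study notes, read off the drawing. C3 carries a methyl group and O2, and it has a double bond to the methylene end C1. O2 links to C7, which bears the ortho-chlorophenyl ring and C6. C6 has a double bond to the methylene end C8. The step as drawn: `C[C:3]([O:2][C@H:7](c1ccccc1Cl)[CH:6]=[CH2:8])=[CH2:1]>>C[C:3](=[O:2])[CH2:1][CH2:8]/[CH:6]=[CH:7]/c1ccccc1Cl`.

Comparing the two sides, C1-C8 forms and O2-C7 breaks. C3-O2 rises to a double bond and C1-C3 drops to a single bond. C6-C8 drops to a single bond and C7-C6 rises to a double bond, so the new alkene stands on the chlorophenyl ring, trans as drawn, and the other end of the chain is a methyl ketone.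

As drawn, from left to right, this step is a Claisen-type [3,3]-sigmatropic rearrangement of an allyl vinyl or allyl aryl ether, sulfide or amine.

At the transition state the reacting atoms form a ring of six atoms, in a boat.

The forecaster reasoned that a boat should cost more than a chair. It argued that the boat should eclipse the two ends of the array. It expected the chlorophenyl group on C7 and the methyl group on C3 to add to that cost. It guessed the barrier by adding a boat penalty to a typical chair barrier. For the overall energy, the forecaster reasoned that the product would gain a strong carbonyl bond at the expense of a weaker carbon-oxygen single bond and a carbon-carbon pi bond. It expected the trans alkene conjugated with the ring to push the energy further down.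

Now the energies: here the level is ωB97M-V/def2-TZVP//B3LYP-D3(BJ)/def2-SVP in the gas phase, energies are told in electronic energy and a barrier is measured from the reactant at its lowest located minimum, save where something else is named.

The calculation finds a barrier that comes to 35.0 kcal/mol in electronic energy above the reactant at its lowest located minimum at ωB97M-V/def2-TZVP//B3LYP-D3(BJ)/def2-SVP in the gas phase. On the climb, the blind forecast of 32.0 kcal/mol for the barrier in electronic energy above the reactant at its lowest located minimum at ωB97M-V/def2-TZVP//B3LYP-D3(BJ)/def2-SVP in the gas phase was 3.0 kcal/mol too low.

Next, the kind of energy. Zero-point energy brings a barrier that comes to 33.4 kcal/mol in electronic energy with zero-point energy above the reactant at its lowest located minimum at ωB97M-V/def2-TZVP//B3LYP-D3(BJ)/def2-SVP in the gas phase. Enthalpy shows a barrier that comes to 33.3 kcal/mol in enthalpy above the reactant at its lowest located minimum at ωB97M-V/def2-TZVP//B3LYP-D3(BJ)/def2-SVP in the gas phase. Harmonic free energy gives a barrier that comes to 33.4 kcal/mol in free energy (harmonic, 1 atm) above the reactant at its lowest located minimum at ωB97M-V/def2-TZVP//B3LYP-D3(BJ)/def2-SVP in the gas phase. At B3LYP-D3(BJ)/def2-SVP in the gas phase, free energy (harmonic, 1 atm) in place of electronic energy lowers the barrier, counted from the reactant at its lowest located minimum, by 1.6 kcal/mol.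

The treatment of low modes after Grimme places each vibration's entropy between that of a harmonic oscillator and that of a free rotor, closer to the rotor the softer the vibration, and leaves zero-point energy and enthalpy harmonic. With it comes a barrier that comes to 33.5 kcal/mol in free energy (low modes after Grimme, 1 atm) above the reactant at its lowest located minimum at ωB97M-V/def2-TZVP//B3LYP-D3(BJ)/def2-SVP in the gas phase.

The standard state is the remaining switch. The harmonic treatment has a barrier that comes to 33.4 kcal/mol in free energy (harmonic, 1 M) above the reactant at its lowest located minimum at ωB97M-V/def2-TZVP//B3LYP-D3(BJ)/def2-SVP in the gas phase, and low modes after Grimme have a barrier that comes to 33.5 kcal/mol in free energy (low modes after Grimme, 1 M) above the reactant at its lowest located minimum at ωB97M-V/def2-TZVP//B3LYP-D3(BJ)/def2-SVP in the gas phase.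

Then the starting point of the count. Back in electronic energy, the end of the path itself gives a barrier that comes to 33.5 kcal/mol in electronic energy above the minimum at the reactant end of the path at ωB97M-V/def2-TZVP//B3LYP-D3(BJ)/def2-SVP in the gas phase.

Where does the step lead? The step closes with a reaction energy that comes to -21.2 kcal/mol in electronic energy between the reactant and the product, each at its lowest located minimum at ωB97M-V/def2-TZVP//B3LYP-D3(BJ)/def2-SVP in the gas phase. The blind forecast of -21.0 kcal/mol for the reaction energy in electronic energy between the reactant and the product, each at its lowest located minimum at ωB97M-V/def2-TZVP//B3LYP-D3(BJ)/def2-SVP in the gas phase was 0.2 kcal/mol too high, which counts as a hit. Next comes a reaction energy that comes to -21.8 kcal/mol in electronic energy between the minima at the two ends of the path at ωB97M-V/def2-TZVP//B3LYP-D3(BJ)/def2-SVP in the gas phase. Last stands a reaction energy that comes to -22.8 kcal/mol in electronic energy between the minima at the two ends of the path at B3LYP-D3(BJ)/def2-SVP in the gas phase.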